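`C=CC[N+:1](=[CH2:9])[O-:6].COB(OC)[C:4]#[CH:8]`

C9-C4 and O6-C8 are the bonds to be made in this reaction, and no bond is broken outright: `C=CC[N+:1](=[CH2:9])[O-:6].COB(OC)[C:4]#[CH:8]>>C=CC[N:1]1[CH2:9][C:4](B(OC)OC)=[CH:8][O:6]1`. The step drawn here, read from left to right, is a 1,3-dipolar cycloaddition of a nitrone to an alkyne. What are you looking at on the left? The nitrone `C=CC[N+:1](=[CH2:9])[O-:6]` has three things on N1: an allyl group, the methylene end C9 joined by a double bond, and O6 joined by a single bond. It carries a formal plus on N1 and a formal minus on O6. Its partner `[CH:8]#[C:4]B(OC)OC` is a terminal alkyne: C8 bears one hydrogen, and C4 bears a boron atom with two methoxy groups. And on the right? The product `C=CC[N:1]1[CH2:9][C:4](B(OC)OC)=[CH:8][O:6]1` is a single neutral molecule with a five-membered ring, which you can trace as N1, C9, C4, C8, O6 and back to N1. Which atoms have found new partners? The methylene carbon C9 is now tied to C4, the carbon with the boron, and O6 is tied to C8, the carbon with the hydrogen. What has become of the multiple bonds? C9-N1 drops to a single bond. C4-C8, triple on the left, is a double bond on the right.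

Electronic energies in the gas phase are used throughout; a reaction energy is the difference between the separate, relaxed molecules of the two sides; the geometries come from B3LYP-D3(BJ)/def2-SVP and stay the same at both levels. From M06-2X/def2-TZVP to ωB97M-V/def2-TZVP this step's reaction energy goes from -47.6 kcal/mol to -48.9 kcal/mol: a shift of -1.3 kcal/mol. Over 416 counted steps of this class, the shift has its median at -2.8 kcal/mol; -3.7 kcal/mol to -1.9 kcal/mol holds eight of ten; this step is among those counted and lies over that span. Given a further step of the class, the estimate of the reaction energy at ωB97M-V/def2-TZVP is the value at M06-2X/def2-TZVP less 2.8 kcal/mol; 0.9 kcal/mol is the margin, as far as that span reaches from the median; such a margin covers the move from one level to the other and says nothing of the error left at the second. On this step: -47.6 kcal/mol less 2.8 kcal/mol gives -50.4 kcal/mol, against -48.9 kcal/mol at ωB97M-V/def2-TZVP; the two values lie 1.5 kcal/mol apart, outside the margin.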